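`N1c2c(ccc(n2)C[CH2:6][C@@H:5]2[CH2:2][CH2:9][CH2:1][N:7]([C:8](=O)[C@@H:3](CC(=O)O)c3ccccc3)[CH2:4]2)CCC1`

Outside the ring, the carbonyl carbon C8 hangs on N7 and leads to C3, which bears a phenyl ring and an acetic acid arm, while the methylene C6 hangs on C5 and leads through a further methylene to a pyridine ring fused to a saturated nitrogen ring: `N1c2c(ccc(n2)C[CH2:6][C@@H:5]2[CH2:2][CH2:9][CH2:1][N:7]([C:8](=O)[C@@H:3](CC(=O)O)c3ccccc3)[CH2:4]2)CCC1`.

No bond forms or breaks: this is a piperidine ring passing out of its chair. The ring runs C1-C9-C2-C5-C4-N7 and closes through the bond from N7 back to C1. Its substituted atoms are N7, which carries C8, and C5, which carries C6, whereas C1, C9, C2 and C4 are methylene carbons. The stereocentres at C5 and C3 keep the configuration given in the drawing throughout the motion. The neural network potential OrbMol v2 yielded both energies and geometries.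

The drawing leaves several questions open. Which chair does the ring start from, and which form does it reach? How far does its puckering change along the way? Does N7 stay in one plane with its neighbours C1, C4 and C8, and does the ring tilt about the bond to the carbonyl carbon? How much energy does the passage cost, and how much is needed to come back?

The chair is the one in which C6 on C5 is equatorial. A chair stands at the start and a boat-like form at the end. The ring's puckering amplitude moves from 0.56 Å through 0.60 Å in the transition structure to 0.72 Å. The sum of the three bond angles at N7 moves from about 360° through 360° at the transition state to about 360°. The tilt about C8-N7, counted from flat, measures about 10° at the saddle. The potential approximates ωB97M-V in def2-TZVPD. The energies belong to the same path of geometries, taken at the chair, the saddle point and the boat-like form.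

Gas-phase electronic energy is meant, measured from the first minimum. The passage from the chair to the saddle point carries a barrier of 9.5 kcal/mol. A single starting conformer underlies the barrier. Counted from the start, the final form is 7.5 kcal/mol higher. The boat-like form is held by a return barrier of 2.0 kcal/mol. This is the first leg of a ring inversion; the way on to the other chair was not computed.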